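`C[CH:3]([CH3:5])[S@@:4](C)=[N:1]C(=O)C(F)F`

How high is the barrier of this step, when one saddle point seems to carry several numbers?

Start with what sits around the reacting atoms. S4 carries a methyl group and is bonded to C3 and, by a double bond, to N1. N1 carries a difluoroacetyl group, a carbonyl whose neighbouring carbon bears two fluorines. C3 carries a methyl group and C5, and C5 is a methyl end that holds H5. Drawn in full, the step is `C[CH:3]([CH3:5])[S@@:4](C)=[N:1]C(=O)C(F)F>>C[CH:3]=[CH2:5].C[S:4][NH:1]C(=O)C(F)F`. The step drawn here, read from left to right, is a syn elimination of a sulfilimine over five centres, the nitrogen taking the beta hydrogen, giving an alkene and a sulfenamide. The bond H5-N1 forms, H5-C5 and C3-S4 break, C5-C3 rises to a double bond, and S4-N1 drops to a single bond.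

What should the groups do to this? One would expect the difluoroacetyl group to draw electron density away from N1 by conjugation and induction. The forecaster reasoned that N1 would then be a weaker base and that taking H5 from C5 would be harder. The forecaster judged that breaking a carbon-sulfur bond and a carbon-hydrogen bond partly at once would demand a thorough reorganization of the bonds. For the overall balance, the forecaster reasoned that a strong nitrogen-hydrogen bond and a new carbon-carbon pi bond should outweigh the loss of a weak sulfur-nitrogen double bond, a carbon-sulfur bond and a carbon-hydrogen bond. The forecaster expected the step to run downhill in electronic energy.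

Now for the calculation, and first for its ground rules. What follows is electronic energy at ωB97M-V/def2-TZVP on geometries from B3LYP-D3(BJ)/def2-SVP in the gas phase, with each barrier counted from the reactant at its lowest located minimum, wherever nothing else is named. For the saddle point, the calculation finds a 34.5 kcal/mol barrier above the reactant at its lowest located minimum, in electronic energy at ωB97M-V/def2-TZVP//B3LYP-D3(BJ)/def2-SVP in the gas phase. The blind forecast of 27.0 kcal/mol for the barrier in electronic energy above the reactant at its lowest located minimum at ωB97M-V/def2-TZVP//B3LYP-D3(BJ)/def2-SVP in the gas phase proved 7.5 kcal/mol too low.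

Every barrier that comes now belongs to that same saddle point. Zero-point energy is the vibrational energy a molecule keeps even in its lowest quantum state. Counting it brings us to a 30.9 kcal/mol barrier above the reactant at its lowest located minimum, in electronic energy with zero-point energy at ωB97M-V/def2-TZVP//B3LYP-D3(BJ)/def2-SVP in the gas phase. Enthalpy is the next rung, with a 30.7 kcal/mol barrier above the reactant at its lowest located minimum, in enthalpy at ωB97M-V/def2-TZVP//B3LYP-D3(BJ)/def2-SVP in the gas phase. The step up to harmonic free energy gives a 30.9 kcal/mol barrier above the reactant at its lowest located minimum, in free energy (harmonic, 1 atm) at ωB97M-V/def2-TZVP//B3LYP-D3(BJ)/def2-SVP in the gas phase. Going from electronic energy to free energy (harmonic, 1 atm) at B3LYP-D3(BJ)/def2-SVP in the gas phase lowers the barrier, counted from the reactant at its lowest located minimum, by 3.6 kcal/mol. Treating the low modes after Grimme yields a 31.0 kcal/mol barrier above the reactant at its lowest located minimum, in free energy (low modes after Grimme, 1 atm) at ωB97M-V/def2-TZVP//B3LYP-D3(BJ)/def2-SVP in the gas phase. The standard state is the remaining choice, and the harmonic treatment gives a 30.9 kcal/mol barrier above the reactant at its lowest located minimum, in free energy (harmonic, 1 M) at ωB97M-V/def2-TZVP//B3LYP-D3(BJ)/def2-SVP in the gas phase. Its counterpart with the Grimme treatment is a 31.0 kcal/mol barrier above the reactant at its lowest located minimum, in free energy (low modes after Grimme, 1 M) at ωB97M-V/def2-TZVP//B3LYP-D3(BJ)/def2-SVP in the gas phase.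

Where does the step lead? The path closes with a reaction energy of -2.2 kcal/mol between the minima at the two ends of the path, in electronic energy at ωB97M-V/def2-TZVP//B3LYP-D3(BJ)/def2-SVP in the gas phase. The same two ends show a reaction energy of -9.7 kcal/mol between the minima at the two ends of the path, in electronic energy at B3LYP-D3(BJ)/def2-SVP in the gas phase. The separated molecules show a reaction energy of 3.7 kcal/mol between the separate, relaxed molecules of the two sides, in electronic energy at ωB97M-V/def2-TZVP//B3LYP-D3(BJ)/def2-SVP in the gas phase. As for the overall balance, the blind forecast of -3.0 kcal/mol for the reaction energy in electronic energy between the separate, relaxed molecules of the two sides at ωB97M-V/def2-TZVP//B3LYP-D3(BJ)/def2-SVP in the gas phase proved 6.7 kcal/mol too low.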